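`CS[C:5](=[S:7])[O:2][c:4]1ccccc1[N+](=O)[O-]`

Exam question: follow the step below along its path from the reactant end to the product end and state the height of its barrier.

In the reactant, C5 carries three groups: a methylthio group, S7 as a doubly bonded sulfur, and O2 as a singly bonded oxygen. O2 links C5 to C4, a carbon of a benzene ring. The ring carbon next to C4 bears a nitro group, drawn with a positive nitrogen and a negative oxygen. The step as drawn is `CS[C:5](=[S:7])[O:2][c:4]1ccccc1[N+](=O)[O-]>>CS[C:5]([S:7][c:4]1ccccc1[N+](=O)[O-])=[O:2]`. On the right-hand side, S7 links C5 to the same ring carbon C4, and O2 is doubly bonded to C5. The methylthio group stays on C5, and the nitro group stays on its ring carbon. O2 and S7 stay bonded to C5 on both sides of the drawing. C4 is the one ring atom whose neighbour changes: O2 on the left, S7 on the right. So C4-S7 forms and C4-O2 breaks. On C5, O2-C5 rises to a double bond and C5-S7 drops to a single bond.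

The step drawn here, read from left to right, is a 1,3 shift of an aryl group from oxygen to sulfur in O-aryl thiono compounds. The path runs in one stage. For the path itself, the level is B3LYP-D3(BJ)/def2-SVP in the gas phase, the energies are given in electronic energy and a barrier is counted from the minimum at the reactant end of the path, unless something else is named. Charges are IAO charges and bond orders are Wiberg bond orders in the IAO basis.

How far do S7 and O2 stand from C4 at the reactant side of the stretch in which the bonds change? 1% of the way along the stretch of the path in which the bonds change, the electronic energy at B3LYP-D3(BJ)/def2-SVP in the gas phase lies 12.3 kcal/mol above the minimum at the reactant end of the path; C4-S7 measures 2.63 Å (bond order 0.06), C4-O2 measures 1.41 Å (0.94).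

Where does the transition state lie? The transition state lies at 54% of the stretch of the path in which the bonds change. What do C4-S7 and C4-O2 measure at that point? 54% of the way along the stretch of the path in which the bonds change, the electronic energy at B3LYP-D3(BJ)/def2-SVP in the gas phase lies 36.2 kcal/mol above the minimum at the reactant end of the path; C4-S7 measures 2.17 Å (bond order 0.62), C4-O2 measures 1.76 Å (0.50). How far have the two bonds come at the transition state? Early or late is judged here by the bond orders: on average the two forming and breaking bonds have come 55% of their way at the transition state (early under 40%, late over 60%), which makes it central; the place on the way, in per cent of the stretch, is a second measure.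

How high is the climb to that saddle point? The climb comes out as a barrier of 36.2 kcal/mol at B3LYP-D3(BJ)/def2-SVP in the gas phase, in electronic energy, above the minimum at the reactant end of the path. Beside it stands a barrier of 36.2 kcal/mol at ωB97M-V/def2-TZVP//B3LYP-D3(BJ)/def2-SVP in the gas phase, in electronic energy, above the minimum at the reactant end of the path.

On the product side of the saddle point, the bonds to read are again C4-S7 and C4-O2. 98% of the way along the stretch of the path in which the bonds change, the electronic energy at B3LYP-D3(BJ)/def2-SVP in the gas phase lies 11.5 kcal/mol above the minimum at the reactant end of the path; C4-S7 measures 1.91 Å (bond order 0.96), C4-O2 measures 2.22 Å (0.05). The path goes on beyond the point at 98% of that stretch: the energy there is still 23.0 kcal/mol above the minimum at the product end of the path. The step comes out with a -11.5 kcal/mol reaction energy at B3LYP-D3(BJ)/def2-SVP in the gas phase, in electronic energy, between the minima at the two ends of the path.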